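`[H]/[N:2]=[C:7](\C)N(C)C.C[CH2:4][CH2:9][OH:6]`

Six atoms make up the ring at the saddle point: C4, C7, N2, H6, O6 and C9. The reaction as drawn is `[H]/[N:2]=[C:7](\C)N(C)C.C[CH2:4][CH2:9][OH:6]>>[O:6]=[CH2:9].CN(C)[C:7](C)([NH2:2])[CH2:4]C`.

I start with the partners. In the left molecule, C7 carries a methyl group and a dimethylamino group, and it is double-bonded to N2. N2 bears one hydrogen. The right molecule is a straight chain of three carbons with a hydroxyl group at its end. C4 sits in the middle of that chain, C9 holds O6, and O6 holds H6.

Now I compare the two sides. C4-C7 forms. H6-N2 forms. C9-C4 breaks. O6-H6 breaks. C9-O6 rises to a double bond, and C7-N2 drops to a single bond. So two bonds form and two break. C9 leaves with O6 as the one-carbon carbonyl molecule. The ethyl group ends up on C7, which now holds four single bonds. N2 ends up as an amino group with two hydrogens.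

I take the saddle point and the minima on both sides as optimised at B3LYP-D3(BJ)/def2-SVP. The other levels are single points on those geometries. That leaves me three questions. How high is the barrier at the geometry's own level? What does each other level give? What is the reaction energy at each of them?

I need an energy now. The level is B3LYP-D3(BJ)/def2-SVP in the gas phase and the energies are given in electronic energy, unless something else is named; a barrier is counted from the separated molecules.

The calculation finds a barrier of 55.8 kcal/mol in electronic energy above the separated molecules at B3LYP-D3(BJ)/def2-SVP in the gas phase. I move on to the single points. The first of them yields a barrier of 66.7 kcal/mol in electronic energy above the separated molecules at B3LYP/def2-SVP//B3LYP-D3(BJ)/def2-SVP in the gas phase. Next comes a barrier of 65.8 kcal/mol in electronic energy above the separated molecules at M06-2X/def2-TZVP//B3LYP-D3(BJ)/def2-SVP in the gas phase. The remaining one brings a barrier of 66.2 kcal/mol in electronic energy above the separated molecules at ωB97M-V/def2-TZVP//B3LYP-D3(BJ)/def2-SVP in the gas phase.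

Now the reaction energy, in the same order. The optimised minima give a 14.0 kcal/mol reaction energy in electronic energy between the separate, relaxed molecules of the two sides at B3LYP-D3(BJ)/def2-SVP in the gas phase. The first single point yields an 18.1 kcal/mol reaction energy in electronic energy between the separate, relaxed molecules of the two sides at B3LYP/def2-SVP//B3LYP-D3(BJ)/def2-SVP in the gas phase. Next comes a 14.9 kcal/mol reaction energy in electronic energy between the separate, relaxed molecules of the two sides at M06-2X/def2-TZVP//B3LYP-D3(BJ)/def2-SVP in the gas phase. The remaining one brings a 13.3 kcal/mol reaction energy in electronic energy between the separate, relaxed molecules of the two sides at ωB97M-V/def2-TZVP//B3LYP-D3(BJ)/def2-SVP in the gas phase.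

That answers my questions level by level. What is still open is the step from the geometry's own level to each of the others. I return to the barrier and keep my order. I begin with the level that shares its basis set with the optimisation. In electronic energy in the gas phase, the change from B3LYP-D3(BJ)/def2-SVP to B3LYP/def2-SVP//B3LYP-D3(BJ)/def2-SVP raises the barrier, counted from the separated molecules, by 10.8 kcal/mol. I turn to the two levels with the larger basis set. In electronic energy in the gas phase, the change from B3LYP-D3(BJ)/def2-SVP to M06-2X/def2-TZVP//B3LYP-D3(BJ)/def2-SVP raises the barrier, counted from the separated molecules, by 10.0 kcal/mol. One level remains. In electronic energy in the gas phase, the change from B3LYP-D3(BJ)/def2-SVP to ωB97M-V/def2-TZVP//B3LYP-D3(BJ)/def2-SVP raises the barrier, counted from the separated molecules, by 10.4 kcal/mol.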